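Student: Which bonds change in this azide, and what sits at the atoms that react?

Tutor: Look at the groups on the reacting atoms in `O=[N+]([O-])c1cccc(/[CH:2]=[CH:1]\[CH2:7][N:5]=[N+:3]=[N-:6])c1>>O=[N+]([O-])c1cccc([C@H:2]([N:6]=[N+:3]=[N-:5])[CH:1]=[CH2:7])c1`. As drawn, from left to right, this step is a [3,3]-sigmatropic shift of an allylic azide (Winstein rearrangement). On the left, a chain runs from the aromatic ring through C2 and C1 to C7. C2 carries the ring and one hydrogen, and its double bond to C1 is drawn cis, with the ring and C7 on the same side. C1 carries one hydrogen. C7 is a methylene carbon, and it bears the azide group through N5. N3 is the central nitrogen of that group, and N6 is its terminal nitrogen. The ring also bears a nitro group, meta to the ring carbon attached to C2. Now read across to the right. N6-C2 forms, and the nitrogen that stood at the free end of the azide group is now the one bonded to carbon. N5-C7 breaks, and N5 is now the terminal nitrogen. C7-C1 rises to a double bond, and C1-C2 drops to a single bond. C7 is now the methylene end of a vinyl group on C2. C2 carries four different groups in the product: the ring, a hydrogen, C1 and N6. It is a stereocentre, drawn with one configuration. Barriers are told in electronic energy, at B3LYP-D3(BJ)/def2-SVP; every structure stays as optimised in the gas phase; a solvent model changes the energy alone; barriers are heights above the reactant at its lowest located minimum. This step's barrier stands at 26.6 kcal/mol in the gas phase and at 25.3 kcal/mol in a conductor-like polarizable continuum model of acetonitrile, and the shift is -1.3 kcal/mol. Taking the 140 counted steps of the class together, this change of medium moves the barrier by -1.7 kcal/mol in the median; -2.6 kcal/mol to -0.7 kcal/mol covers eight of ten steps; this step belongs to those counted and lies within that span. When a further step of the class is taken up, the barrier in the conductor-like model of acetonitrile is estimated as the one in the gas phase less 1.7 kcal/mol, in most cases within 1.0 kcal/mol, the span's greatest distance from the median; the margin is as wide as the shift scatters in the class and says nothing of a model's accuracy; with 1.0 kcal/mol of margin on 1.7 kcal/mol, eight cases of ten share the sign of the shift, while its size runs from -2.6 kcal/mol to -0.7 kcal/mol. For the step at hand, 26.6 kcal/mol less 1.7 kcal/mol gives 24.9 kcal/mol; the barrier computed in the conductor-like model of acetonitrile is 25.3 kcal/mol, so that 0.4 kcal/mol lies between the two, inside the margin; the barrier in the gas phase, left as it is, lies 1.3 kcal/mol from the value computed in the conductor-like model of acetonitrile.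

How often such an estimate holds was counted on some computed cases of the class; for further cases it may hold less often.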